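`CC[N:9]([C:6](C)=[O:5])[Si:8](C)(C)C`

I start with what is drawn. N9 holds three groups: an ethyl group, the carbonyl carbon C6 and the silicon Si8. Si8 carries three methyl groups besides N9. C6 carries a methyl group and is doubly bonded to O5. I write the step down: `CC[N:9]([C:6](C)=[O:5])[Si:8](C)(C)C>>CC/[N:9]=[C:6](\C)[O:5][Si:8](C)(C)C`. On the right, Si8 sits on O5 and the ethyl group stays on N9. C6 keeps its methyl group. One bond forms and one breaks: Si8-O5 forms, Si8-N9 breaks. In the drawing, N9-C6 rises to a double bond and C6-O5 drops to a single bond. The step drawn here, read from left to right, is a 1,3-shift of a silyl group from nitrogen to oxygen. I keep four atoms in view: Si8, N9, C6 and O5.

Next I ask what one would expect from these structures alone. The forecaster reasoned that a large silicon would readily accept a fifth neighbour. It reasoned that O5 would reach Si8 while Si8-N9 was still largely intact. The forecaster concluded that Si8-O5 would change ahead of Si8-N9. The forecaster judged the two ends to be of similar stability, so the transition state should sit midway along the path. The forecaster expected one concerted stage through one transition state, with no intermediate. The forecaster guessed a value for the barrier from the need to reorganise the pi system of the amide.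

I turn to the calculation. What follows is electronic energy at B3LYP-D3(BJ)/def2-SVP in the gas phase wherever nothing else is named, with each barrier counted from the minimum at the reactant end of the path. Also, by bond order is meant the Wiberg bond order in the IAO basis, by charge the IAO charge. I watch Si8 and its two partners, O5 and N9. 1% into the stretch of the path in which the bonds change, the electronic energy at B3LYP-D3(BJ)/def2-SVP in the gas phase stands at 6.0 kcal/mol above the minimum at the reactant end of the path; Si8-O5 is 2.57 Å long (bond order 0.08), Si8-N9 is 1.84 Å long (0.73).

Where does the transition state lie? The transition state lies at 46% of the stretch of the path in which the bonds change.

How far have the bond changes come there? The blind forecast that the transition state would be central holds: judged by how far the bond changes have come at the transition state, 52% on average (under 40% early, over 60% late), the transition state is central; the per cent of the stretch says where it lies on the way, which is another measure.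

Do Si8-O5 and Si8-N9 change together or one after the other? The blind forecast that Si8-O5 would change before Si8-N9 along the path stays open: the calculation does not settle it.

I settle the shape of the path next, and I note it. The forecast that the path would run in one stage holds: along the path the bonds change in one stage.

How high is the climb? The calculation gives a 15.7 kcal/mol barrier in electronic energy above the minimum at the reactant end of the path at ωB97M-V/def2-TZVP//B3LYP-D3(BJ)/def2-SVP in the gas phase. The path I am following has a 17.8 kcal/mol barrier in electronic energy above the minimum at the reactant end of the path at B3LYP-D3(BJ)/def2-SVP in the gas phase. The blind forecast of 22.0 kcal/mol for the barrier in electronic energy above the minimum at the reactant end of the path at B3LYP-D3(BJ)/def2-SVP in the gas phase lies 4.2 kcal/mol over the calculated value.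

I go back to Si8, with O5 and N9 on either side of it. 75% into the stretch of the path in which the bonds change, the electronic energy at B3LYP-D3(BJ)/def2-SVP in the gas phase stands at 13.2 kcal/mol above the minimum at the reactant end of the path; Si8-O5 is 1.80 Å long (bond order 0.62), Si8-N9 is 2.39 Å long (0.18). At 75% of that stretch the path is not yet at its end: the energy there lies 8.8 kcal/mol above the minimum at the product end of the path. Across the whole step I get a 4.4 kcal/mol reaction energy in electronic energy between the minima at the two ends of the path at B3LYP-D3(BJ)/def2-SVP in the gas phase.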